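Which bonds change in this step, atom by atom, and how high is its barrier?

Begin with the groups on the drawn structures, `COc1ccccc1[C:9]1=[C:7](C#N)[C@H:6]2O[C@@H:2]1[CH:3]=[CH:1]2>>COc1ccccc1[C:9]#[C:7]C#N.o1[cH:6][cH:1][cH:3][cH:2]1`: C9 carries an ortho-methoxyphenyl group, C7 carries a cyano group, and a double bond joins those two carbons.

The step drawn here, read from left to right, is a retro-Diels-Alder loss of an alkyne from a 7-oxanorbornadiene to a furan.

Now take the connectivity of the reactant. Its six-membered carbocycle runs through C6, C7, C9, C2, C3 and C1, and one oxygen atom bridges C6 and C2. That bridge divides the skeleton into two five-membered rings: one holds the oxygen with C6, C1, C3 and C2, and the other holds the oxygen with C6, C7, C9 and C2. C6 and C2 are the bridgeheads. Each bears one hydrogen atom and the bridging oxygen, and neither carries a substituent. C1 and C3 each bear one hydrogen atom, and a double bond joins them.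

Two single bonds tie the substituted alkene to the bridgeheads: C6-C7 breaks and C2-C9 breaks. The carbon-oxygen bonds at C6 and C2 stay in place. Within the oxygen-bearing ring, C6-C1 rises to a double bond, C3-C2 rises to a double bond, and C1-C3 drops to a single bond. That ring leaves as the furan, `c1ccoc1`, with one hydrogen atom on each of its four carbons. C9-C7 becomes a triple bond, and the other product is the alkyne `COc1ccccc1[C:9]#[C:7]C#N`, with the ortho-methoxyphenyl group on C9 and the cyano group on C7.

Counted from the reactant at its lowest located minimum: electronic energies, gas phase, geometries from B3LYP-D3(BJ)/def2-SVP throughout.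

This step's barrier reads 33.4 kcal/mol at B3LYP-D3(BJ)/def2-SVP and 40.5 kcal/mol at ωB97M-V/def2-TZVP, a move by +7.1 kcal/mol.

The class's own record, 153 steps computed alike: a median move of +5.4 kcal/mol, eight of ten from +3.9 kcal/mol to +7.1 kcal/mol: this step lies at the upper edge of that span.

Add the class's median to a barrier at B3LYP-D3(BJ)/def2-SVP: in eight of ten or more of these steps the sum lay within 1.7 kcal/mol of the barrier at ωB97M-V/def2-TZVP; on a next step of the class allow for as much.

Held against this step: the sum, 38.8 kcal/mol, lies 1.7 kcal/mol from the barrier at ωB97M-V/def2-TZVP, 40.5 kcal/mol: inside the allowance.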